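The bonds to make and break are named by the atom labels of the drawing: `O=[c:2]1[o:7][n:1][c:9](-[c:3]2ccccc2C2OCCO2)[o:5]1>>O=[C:2]=[O:7].c1cc[c:3]([N:1]=[C:9]=[O:5])c(C2OCCO2)c1`. The step drawn here, read from left to right, is a loss of carbon dioxide from a dioxazolone to an isocyanate (the Lossen type).

On the left stands one molecule, `O=c1onc(-c2ccccc2C2OCCO2)o1`. Its heterocycle is a five-membered ring of two carbons, two oxygens and one nitrogen, with a carbonyl oxygen on one ring carbon and a benzene ring on the other. The benzene ring has a second substituent, a dioxolane ring, which is a five-membered ring of three carbons and two oxygens. On the right stand two molecules: carbon dioxide, `O=C=O`, and the isocyanate `O=C=Nc1ccccc1C1OCCO1`.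

With labels, the heterocycle runs C2, O7, N1, C9, O5 and back to C2. C2 carries the carbonyl oxygen and is bonded to both ring oxygens. C9 carries the benzene ring through C3, a ring carbon with no hydrogen. The benzene carbon next to C3 carries the dioxolane ring, attached through the carbon between that ring's two oxygens. N1 has two neighbours, C9 and O7, and no hydrogen.

One new bond appears on the product side: C3-N1. Three bonds are gone. C3-C9 breaks, so C3 passes from C9 to N1. N1-O7 breaks, and C2-O5 breaks, which frees C2 with O7 and the carbonyl oxygen as carbon dioxide. In that molecule, O7-C2 rises to a double bond. O5 ends up bonded to C9 alone, and C9-O5 rises to a double bond.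

Each reaction energy is taken between the separate, relaxed molecules of the two sides; both levels are run on one set of geometries, from B3LYP-D3(BJ)/def2-SVP; electronic energies in the gas phase are used throughout. From B3LYP/def2-SVP to B3LYP-D3(BJ)/def2-SVP this step's reaction energy goes from -47.7 kcal/mol to -43.3 kcal/mol; that is a shift of +4.4 kcal/mol. Within the class, over 256 counted steps, the shift has a median of +3.5 kcal/mol, eight of ten from +3.2 kcal/mol to +4.2 kcal/mol; this step is among those counted and lies over that span. For a further step in this class, its reaction energy at B3LYP/def2-SVP plus 3.5 kcal/mol stands for the one at B3LYP-D3(BJ)/def2-SVP, give or take 0.7 kcal/mol (how far the span above reaches from its median); that margin is on the change of level alone. This step by the rule: -47.7 kcal/mol plus 3.5 kcal/mol comes to -44.2 kcal/mol; at B3LYP-D3(BJ)/def2-SVP the calculation gives -43.3 kcal/mol, 0.9 kcal/mol away, outside the margin.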